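`CC(C)(C)[C:7]([O:3][CH2:6][CH:8]=[CH2:5])=[S:4]>>CC(C)(C)[C:7](=[O:3])[S:4][CH2:5][CH:8]=[CH2:6]`

`N#C[C:7]([O:3][CH2:6][CH:8]=[CH2:5])=[S:4]>>N#C[C:7](=[O:3])[S:4][CH2:5][CH:8]=[CH2:6]`

The two reactions drawn here belong to one class: read from left to right, each is a [3,3] rearrangement of an O-allylic thiono compound to the S-allylic thiolo compound, drawn as one step.

The single change between the two structures is the group on C7: a tert-butyl group in the tert-butyl member, a cyano group in the cyano member. In the tert-butyl member the carbon bound to C7 carries three methyl groups; in the cyano member it is triple-bonded to nitrogen. Everything else in the drawings is the same. Each reactant has C7 carrying that group, a double bond to S4 and a single bond to O3. O3 holds an allyl chain: C6 is bound to O3, then comes C8, then the terminal methylene C5, with C8-C5 drawn double. In both members S4-C5 forms and O3-C6 breaks. The reacting atoms make a ring of six: O3, C7, S4, C5, C8 and C6. C7 is in that ring, and it forms and breaks no bond of its own; it is the atom next to O3 and S4. The changed group stands on C7, outside the ring. In each product C7 has its group, a double bond to O3 and a single bond to S4; S4 holds the chain through C5, and C6-C8 is the double bond, with C6 as the terminal methylene.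

The geometries come from the gas phase for both media; no lower barrier is named where the two lie within 1.0 kcal/mol; the barriers are told in electronic energy, all of them at B3LYP-D3(BJ)/def2-SVP; the two barriers have one kind of zero: the reactant at its lowest located minimum.

In the gas phase the calculation gives 27.6 kcal/mol for the tert-butyl member and 25.7 kcal/mol for the cyano member; between the two lies a gap of 1.9 kcal/mol, the cyano member being the lower.

The barriers in a conductor-like polarizable continuum model of acetonitrile are 26.3 kcal/mol for the tert-butyl member and 22.6 kcal/mol for the cyano member; between the two lies a gap of 3.7 kcal/mol, the cyano member being the lower.

Between the gas phase and the conductor-like model of acetonitrile the two barriers move by -1.3 kcal/mol (the tert-butyl member) and -3.1 kcal/mol (the cyano member); the gap between the two, counted as the cyano member's barrier less the tert-butyl member's, changes from -1.9 kcal/mol to -3.7 kcal/mol, by 1.8 kcal/mol.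

For the 143 pairs counted in this class, which 121 reactions make up, the same change of medium moves a barrier by 1.6 kcal/mol in the median and a pair's gap by 0.5 kcal/mol, sizes without sign; eight of ten gaps move by 1.3 kcal/mol or less; among the 79 pairs with a called gap in the gas phase the order is the same in the conductor-like model of acetonitrile for 53, the other way round for none and too close to call for 26; this pair is among those counted.

If a further pair of this class is in question, carry the gap over from the gas phase to the conductor-like model of acetonitrile unchanged and allow 1.3 kcal/mol, which covers eight cases of ten; a single barrier is another matter: its median move, 1.6 kcal/mol, is at least twice the gap's, 0.5 kcal/mol; none of these numbers says how accurate the continuum model is.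

With 1.8 kcal/mol, the move of this pair's gap lies beyond the 1.3 kcal/mol that eight of ten keep; the order of the two holds, with the cyano member the lower in the gas phase as in the conductor-like model of acetonitrile.

How often such an estimate holds was counted on some computed cases of the class; for further cases it may hold less often.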